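`N#CC[C:3]#[N+:8][S-:6].CC[C:9](C1CC1)=[O:5]`

Two bonds have to be made, C3-O5 and S6-C9, and no bond has to be broken outright; C3-N8 and O5-C9 remain as bonds of reduced order in `N#CC[C:3]#[N+:8][S-:6].CC[C:9](C1CC1)=[O:5]>>CC[C@@:9]1(C2CC2)[S:6][N:8]=[C:3](CC#N)[O:5]1`.

The step drawn here, read from left to right, is a 1,3-dipolar cycloaddition of a nitrile sulfide to a carbonyl group.

What is the first molecule? It is an open chain of three reacting atoms, C3, N8 and S6. C3 is triple-bonded to N8, and N8 is bonded to the terminal sulfur S6. As drawn, N8 bears a formal positive charge and S6 a formal negative charge. The remaining substituent on C3 is a cyanomethyl group, a methylene unit that carries a cyano group. The cyano group is drawn the same on both sides of the arrow.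

What is the second molecule? It is ethyl cyclopropyl ketone. C9 is the carbonyl carbon, double-bonded to O5. C9 also bears an ethyl group and a cyclopropyl group, and both stay intact in the drawing. The molecule carries no formal charge.

Which atom joins which? The two ends of the chain, C3 and S6, meet the two atoms of the carbonyl group. Carbon C3 takes oxygen O5, and sulfur S6 takes carbon C9. C3-O5 forms, and S6-C9 forms.

What becomes of the existing multiple bonds? C3-N8 drops from a triple to a double bond. O5-C9 drops to a single bond. The formal charges on N8 and S6 are gone from the drawing.

What is new in the product? It holds a five-membered ring of C9, S6, N8, C3 and O5. C3 now bears O5, the cyanomethyl group and a double bond to N8. C9 now bears O5, S6, the ethyl group and the cyclopropyl group, and is a stereocentre, drawn in one configuration.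

Counted from the separated molecules; in this class two molecules meet at the saddle point; all at B3LYP-D3(BJ)/def2-SVP, geometries and harmonic frequencies too, as ideal gases at 298.15 K and 1 atm each.

A Gibbs free energy of activation adds to the electronic barrier the changes in zero-point energy, thermal enthalpy and, times minus the temperature, entropy.

This reaction's barrier: 2.0 kcal/mol in electronic energy, 16.2 kcal/mol in free energy; the correction is +14.2 kcal/mol.

Two molecules become one unit at the saddle point, so free motion turns into vibration: the entropy term alone comes to +13.6 kcal/mol.

42 reactions of the class are counted: their median correction is +13.8 kcal/mol, and four of five run from +12.3 kcal/mol to +15.1 kcal/mol; here it lies inside that range.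

Adding 13.8 kcal/mol to the electronic barrier of each of these reactions gave the one in free energy to within 1.5 kcal/mol in at least four cases in five: the margin to keep.

This reaction's own sum, 15.8 kcal/mol, misses the computed 16.2 kcal/mol by 0.4 kcal/mol: inside the margin.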